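Student: When the primary hydroxyl end of this molecule gives up hydrogen, how far is the barrier corrected from one kind of energy to the other, and what margin do I keep on a further step of the same sort?

Tutor: Start with the drawing, where a hydroxyl group and a hydrogen sit on the same carbon at the end of the chain: `COC[C@@H](O)[CH2:3][OH:5]>>COC[C@@H](O)[CH:3]=[O:5].[H][H]`. Sorted by what happens to the bonds, this step stands with steps that start from one molecule, from two public data sets, recomputed at one level, in which likewise a hydrogen-hydrogen bond forms, a carbon-hydrogen bond breaks, a hydrogen-oxygen bond breaks and a carbon-oxygen single bond becomes a double bond. The sorting looks at the changing bonds and at which of them share an atom, at nothing beyond in the molecule; the members hold up to 9 non-hydrogen atoms.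

The reactant is a chain of three carbons, with a methoxy group on one end carbon, a primary hydroxyl group on the other, and a secondary hydroxyl group on the middle carbon, which is a stereocentre. C3 is the end carbon that bears the primary hydroxyl group. Its four neighbours are O5, H3, one further hydrogen and the stereocentre. O5 bears H5, which places the two departing hydrogens on adjacent atoms, H3 on carbon and H5 on oxygen.

In this step C3-H3 breaks and O5-H5 breaks, and the new bond H3-H5 forms. C3-O5 rises to a double bond. At the saddle point C3, O5, H5 and H3 form a ring of four atoms. The products are an aldehyde, whose C3 now bears one hydrogen and a double bond to O5, and a molecule of dihydrogen made of H3 and H5.

B3LYP-D3(BJ)/def2-SVP for energies, geometries and harmonic frequencies alike, an ideal gas at 298.15 K and 1 atm; in this class one molecule passes through the saddle point, and barriers count from the minimum at the reactant end of the path. The Gibbs free energy of activation is the electronic barrier plus the changes in zero-point energy and thermal enthalpy, plus the entropy term, which is minus the temperature times the change in entropy. A correction of -5.6 kcal/mol leads from this step's barrier of 88.9 kcal/mol in electronic energy to 83.3 kcal/mol in free energy. Counted over 102 of the class's steps, the correction has a median of -5.9 kcal/mol; the middle four fifths reach from -6.9 kcal/mol to -5.4 kcal/mol; the step told here lies inside that range. The rule to carry over: electronic barrier less 5.9 kcal/mol gives the barrier in free energy, within 1.0 kcal/mol for at least four in five counted steps. Checked on this step itself: 83.0 kcal/mol from the rule, 83.3 kcal/mol from the calculation, a distance of 0.3 kcal/mol, inside the margin.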